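Picture what the forecaster had on the desk: two drawn molecules, the list of bonds that change, and the method to be used. What was missing? Every number of the calculation, every length and every energy. Let us start where it started, with the drawings.

The reaction is `NC(=O)CC[CH:8]=[O:3].O[CH3:6]>>NC(=O)CC[CH:8]([OH:3])[CH2:6]O`. To have names for the two molecules: partner A is `[CH3:6]O`, which bears H6 and C6, and partner B is `NC(=O)CC[CH:8]=[O:3]`, which bears O3 and C8. Read the named atoms with me. C6 carries the hydroxyl group and the hydrogen H6. C8 is the aldehyde carbon and O3 its oxygen, while the amide group stands at the other end of the chain, two methylene groups away from C8. What has to happen? C8-C6 forms, O3-H6 forms, C6-H6 breaks, and C8-O3 drops to a single bond. At the transition state the reacting atoms form a ring of four atoms.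

Now the reasoning toward the barrier. The forecaster reasoned that an addition through so small a ring should be intrinsically costly. It reasoned that the carbon-hydrogen bond to be broken would be a robust one with no neighbouring pi system to help. The hydroxyl group on the same carbon was expected to weaken that bond somewhat. The forecaster pictured the hydrogen travelling along a sharply bent route, which should cost orbital overlap. The amide group was thought to be too remote to influence the aldehyde carbon. From all this the forecaster concluded that the barrier should be that of an uncatalysed addition of this type, somewhat lowered by the hydroxyl group.

And the geometry? The forecaster expected the new carbon-carbon bond to be on its way yet still stretched. The new oxygen-hydrogen bond should stand roughly midway, in the forecaster's view. With no pronounced energetic pull in either direction, the forecaster judged that the saddle point should be central.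

That was the forecast. Now you may look at the optimised saddle point, starting with the carbon-carbon contact. The structure has C8-C6 at 1.97 Å at the transition state, on the way to C8-C6 at 1.53 Å at the product end of the path. For this distance, the blind forecast of 2.15 Å for C8-C6 at the transition state was 0.18 Å too long. Where is the hydrogen? The saddle point shows O3-H6 at 1.35 Å and C6-H6 at 1.39 Å. The forecast of 1.35 Å for O3-H6 was exactly right, which counts as a hit.

How far has each bond come? A convention is needed for that question: bond orders are Wiberg bond orders in the IAO basis and charges are IAO charges, at B3LYP-D3(BJ)/def2-SVP. On the carbon-carbon side, C8-C6 has covered 46% of the way to its product bond order at the transition state. For the hydrogen's two bonds, O3-H6 has covered 27% of the way to its product bond order, and C6-H6 has covered 73% of the way to its product bond order. Over all of them, the three forming and breaking bonds have made 49% of their change in bond order on average. As to the place of the saddle point on the path, the blind forecast that the transition state would be central holds: the saddle point is central.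

Does charge move between the molecules? In the calculation, partner A has given up 0.39 e of charge at the transition state. On the hydrogen itself you find H6 with a charge of 0.14 e at the reactant end of the path and H6 with a charge of 0.38 e at the transition state.

Now to the energy, and again the convention comes ahead of the number: barriers are counted from the separated molecules; unless something else is named they are given in electronic energy, in the gas phase, at ωB97M-V/def2-TZVP//B3LYP-D3(BJ)/def2-SVP. What does the climb consist of? At the level of the geometry, the 31.9 kcal/mol of electronic energy to distort partner A, the 25.6 kcal/mol of electronic energy to distort partner B and the electronic interaction energy of 14.8 kcal/mol between them add up to the barrier of 72.3 kcal/mol in electronic energy above the separated molecules at B3LYP-D3(BJ)/def2-SVP in the gas phase. A second functional on the same geometries gives a barrier of 74.3 kcal/mol in electronic energy above the separated molecules at M06-2X/def2-TZVP//B3LYP-D3(BJ)/def2-SVP in the gas phase. A third functional, again on these geometries, yields a barrier of 74.8 kcal/mol in electronic energy above the separated molecules at ωB97M-V/def2-TZVP//B3LYP-D3(BJ)/def2-SVP in the gas phase. Here is the last item of the comparison: the blind forecast of 62.0 kcal/mol for the barrier in electronic energy above the separated molecules at ωB97M-V/def2-TZVP//B3LYP-D3(BJ)/def2-SVP in the gas phase was 12.8 kcal/mol too low.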